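`O=[C:9]=[CH:8]Cl.C1CO[CH:5]=[CH:7]C1`

Which bonds have to be made and which lost at C5, C7, C8 and C9 in `O=[C:9]=[CH:8]Cl.C1CO[CH:5]=[CH:7]C1>>O=[C:9]1[C@H:8](Cl)[C@H:7]2CCCO[C@@H:5]12`, and what does each molecule look like?

As drawn, from left to right, this step is a [2+2] cycloaddition of a ketene with an alkene to a cyclobutanone. Two bonds form: C8-C7 and C9-C5. C8-C9 drops to a single bond, and C5-C7 drops to a single bond. On the left stands chloroketene: C9 carries the oxygen by a double bond and is joined by another double bond to C8, and C8 bears one hydrogen and the chlorine. Beside it stands dihydropyran, a six-membered ring of five carbons and one oxygen, with three methylene groups among those carbons. Its double bond is C5-C7. C5 is bonded to the ring oxygen and bears one hydrogen; C7 bears one hydrogen and is bonded to a methylene group. On the right stands a single bicyclic molecule. Its four-membered ring is made up of C9, C8, C7 and C5, with the ketone oxygen on C9 and the chlorine on C8. That ring shares the edge C5-C7 with the six-membered ring. The product is drawn with a defined configuration at C8, C7 and C5, and each of these three carbons bears one hydrogen.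

The energies are electronic, in the gas phase; reaction energies are differences between the separate, relaxed molecules of the two sides; one set of geometries, optimised at B3LYP-D3(BJ)/def2-SVP, serves both levels. For this step the calculation gives a reaction energy of -25.2 kcal/mol at M06-2X/def2-TZVP and of -28.1 kcal/mol at ωB97M-V/def2-TZVP: a shift of -2.9 kcal/mol. In this class, with 85 steps counted, the same change of level shifts the reaction energy by -2.9 kcal/mol in the median, by -3.6 kcal/mol to -2.5 kcal/mol in eight of ten; among those counted, this step lies inside that span. On a further step of the class, its reaction energy at M06-2X/def2-TZVP less 2.9 kcal/mol stands for the one at ωB97M-V/def2-TZVP, give or take 0.7 kcal/mol, that span's farthest reach from its median; what the margin covers is the shift's spread among the counted steps, not the error of either level. On this step -25.2 kcal/mol less 2.9 kcal/mol gives -28.1 kcal/mol, which is the value computed at ωB97M-V/def2-TZVP to the tenth.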